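What could the forecaster see, and what not? It saw the reactant `[H]/[N:3]=[C:1](\[C:7](N)=[C:8](N)N)[CH2:5]N` and the product `N[C:7]([C:8](N)(N)[CH2:5]N)=[C:1]=[NH:3]`, the list of bonds that change, the level and the medium. It saw no number of the calculation.

What do the drawn structures say? C5 is a methylene carbon that bears an amino group. In the reactant it is bonded to C1, the imine carbon. In the product it is bonded to C8, which carries two amino groups. C5-C1 breaks and C5-C8 forms. C7-C1 rises to a double bond, and C7-C8 drops to a single bond. C5, C1, C7 and C8 are the four atoms of the ring at the transition state.

How did the forecaster arrive at its barrier? The forecaster reasoned that a saturated carbon has no pi system of its own with which to bridge the two termini, and it reasoned that the four-centre arrangement should therefore be costly. The forecaster thought that two things would soften this. It reasoned that the amino groups would push electrons and that N3 would accept them. The forecaster pictured a migrating bond with ionic character, with positive character at C8 that its two amino groups should stabilise. It thought that negative character at C1 would spread onto N3.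

How did it arrive at the shape of the transition state? The forecaster expected the step to cost energy, since the product would give up the conjugated enediamine. It reasoned that C5 should nonetheless be bonded in part to both termini, with the two partial bonds expected to be of like length. The forecaster concluded that the transition state would be central.

What does the saddle point look like in the calculation? It shows 2.30 Å for C5-C8 and 2.15 Å for C5-C1 at the transition state.

How far has each bond changed there? For what follows, bond orders are Wiberg bond orders in the IAO basis and charges are IAO charges, at B3LYP-D3(BJ)/def2-SVP on the data set's geometries. The calculation gives C5-C1 with a bond order of 0.37 at the transition state and C5-C8 with a bond order of 0.29. On the share of each change: C5-C1 has made 63% of its change in bond order, and C5-C8 has made 30% of its change in bond order. Over both, on average the two forming and breaking bonds stand at 46% of their change in bond order. The calculation also gives a synchronicity of 0.65 at the transition state.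

What of the other bonds of the ring and the bond to nitrogen? The calculation finds C7-C1 with a bond order of 1.59 at the transition state, C7-C8 with a bond order of 0.99 and C1-N3 with a bond order of 1.80.

Where does the charge sit? The calculation gives C5 with a charge of -0.32 e, C8 with a charge of 0.31 e and C1 with a charge of 0.14 e. On these charges, the guess of negative character at C1 does not hold: C1 is positive.

How are the energies counted? One convention holds throughout: unless something else is named, an energy here is an electronic energy at B3LYP-D3/TZVP in the gas phase, and a barrier is counted from the reactant as the data set optimised it on its own. The energies are the RGD1 data set's own, at B3LYP-D3/TZVP; the set assigned the saddle point to this reaction with a trained classifier and reports no path followed from it at a DFT level; bond orders and charges are ours, at B3LYP-D3(BJ)/def2-SVP on the data set's geometries.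

How high is the climb? The calculation gives a barrier of 82.8 kcal/mol in electronic energy at B3LYP-D3/TZVP in the gas phase (above the reactant as the data set optimised it on its own).

Where does the product stand? The calculation gives a reaction energy of 28.1 kcal/mol in electronic energy at B3LYP-D3/TZVP in the gas phase (between the molecules of the two sides, each as the data set optimised it on its own).

And the way back? For the reverse reaction the calculation gives a reverse barrier of 54.6 kcal/mol in electronic energy at B3LYP-D3/TZVP in the gas phase (above the product as the data set optimised it on its own).

What became of each guess? On the forming bond, the blind forecast of 2.15 Å for C5-C8 at the transition state came out 0.15 Å too short, which counts as a hit. On the breaking bond, the forecast of 2.10 Å for C5-C1 came out 0.05 Å too short, which counts as a hit. On the look of the saddle point, the blind forecast that the transition state would be central holds: the transition state is central. On the height of the climb, the blind forecast of 48.0 kcal/mol for the barrier in electronic energy at B3LYP-D3/TZVP in the gas phase (above the reactant as the data set optimised it on its own) came out 34.8 kcal/mol too low.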